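`c1ccc([C:8](=[CH:9]/[CH:3]=[CH2:7])/[CH:4]=[CH:10]\[CH3:2])cc1`

When the group on C8 of this chain is swapped, what happens to the barrier of the hydrogen shift, and what else changes with it?

Let us start with the drawing, using the phenyl case, `c1ccc([C:8](=[CH:9]/[CH:3]=[CH2:7])/[CH:4]=[CH:10]\[CH3:2])cc1>>c1ccc([C:8](/[CH:9]=[CH:3]\[CH3:7])=[CH:4]/[CH:10]=[CH2:2])cc1`, and read along the chain. Seven carbons run in a line: C2, C10, C4, C8, C9, C3, C7. C2 is one end and carries three hydrogens, one of them H2. C7 is the other end and carries two. These two end atoms are the ones that pass H2 between them, and the varied group sits on neither of them, nor on their neighbours C10 and C3. It sits on C8, the middle carbon, three bonds from C2 and three bonds from C7.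

All five members do the same thing. H2-C2 breaks and H2-C7 forms, and those are the only bonds broken or made. The double bonds move along the chain as well: C2-C10, C4-C8 and C9-C3 each rise to a double bond, while C10-C4, C8-C9 and C3-C7 each drop to a single bond. Compare the two sides as drawn, and you will see that the plain structure on the right is the plain structure on the left, read from the other end.

Now the members: `C=C/C=C(\C=C/C)c1ccccc1` with the phenyl group, `C=C/C=C(\C=C/C)C(F)(F)F` with the trifluoromethyl group, `C=C/C=C(C)\C=C/C` with the methyl group, `C=C/C=C(\C=C/C)[Si](C)(C)C` with the trimethylsilyl group and `C=C/C=C(Cl)\C=C/C` with the chloro group. Sort them by the atom joined to C8. For phenyl, trifluoromethyl and methyl that atom is a carbon, for trimethylsilyl it is a silicon, and for chloro it is a chlorine with nothing further attached.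

That leaves some open questions. How high is each barrier? Does the reaction energy go along with it? How far have the two bonds to H2 come at the transition state? And does a charge shift from member to member?

Take the energies to begin with. Unless something else is named, an energy here is an electronic energy at ωB97M-V/def2-TZVP on geometries from B3LYP-D3(BJ)/def2-SVP in the gas phase, and a barrier is counted from the reactant at its lowest located minimum. Start with two of the carbon-joined groups: the barrier in electronic energy above the reactant at its lowest located minimum at ωB97M-V/def2-TZVP//B3LYP-D3(BJ)/def2-SVP in the gas phase for the trifluoromethyl member, 28.7 kcal/mol, is higher than that for the phenyl member, 27.2 kcal/mol. The third of them, methyl, comes with a barrier of 26.7 kcal/mol in electronic energy above the reactant at its lowest located minimum at ωB97M-V/def2-TZVP//B3LYP-D3(BJ)/def2-SVP in the gas phase for the methyl member. Now put the silicon-joined and chlorine-joined members side by side: the barrier in electronic energy above the reactant at its lowest located minimum at ωB97M-V/def2-TZVP//B3LYP-D3(BJ)/def2-SVP in the gas phase for the chloro member, 28.0 kcal/mol, is lower than that for the trimethylsilyl member, 29.7 kcal/mol. Across all five, the calculation finds a range of 3.0 kcal/mol between the lowest and the highest value of the barrier in electronic energy above the reactant at its lowest located minimum at ωB97M-V/def2-TZVP//B3LYP-D3(BJ)/def2-SVP in the gas phase in the series. Beside it stands a range of 1.6 kcal/mol between the lowest and the highest value of the barrier in electronic energy above the reactant at its lowest located minimum at B3LYP-D3(BJ)/def2-SVP in the gas phase in the series.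

Does the reaction energy go along with the barrier here? In rising order of the reaction energy in electronic energy between the separate, relaxed molecules of the two sides at ωB97M-V/def2-TZVP//B3LYP-D3(BJ)/def2-SVP in the gas phase: the chloro member, 0.0 kcal/mol, and the methyl member, 0.0 kcal/mol, and the phenyl member, 0.0 kcal/mol, and the trifluoromethyl member, 0.0 kcal/mol, and the trimethylsilyl member, 0.0 kcal/mol, about the same.

Next, how far have the bonds to H2 come? A word on the yardstick for this and for the charges: the bond orders are of Wiberg's kind, in the IAO basis and the charges are IAO charges, at B3LYP-D3(BJ)/def2-SVP. The transition state is central in all five members. Look at the bond forming at C7 in each member: H2-C7 has covered 48% of the way to its product bond order at the transition state of the phenyl member, H2-C7 has covered 47% of the way to its product bond order at the transition state of the trifluoromethyl member and H2-C7 has covered 48% of the way to its product bond order at the transition state of the methyl member. For the remaining two, H2-C7 has covered 49% of the way to its product bond order at the transition state of the trimethylsilyl member, and H2-C7 has covered 48% of the way to its product bond order at the transition state of the chloro member. Set against the breaking bond in the phenyl case, H2-C2 and H2-C7 are about equally far along at the transition state of the phenyl member.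

Finally, the charge, taken at one atom, C2, the carbon that gives up H2. The three carbon-joined members show C2 with a charge of -0.34 e at the transition state of the phenyl member, C2 with a charge of -0.32 e at the transition state of the trifluoromethyl member and C2 with a charge of -0.34 e at the transition state of the methyl member. The silicon-joined and chlorine-joined members show C2 with a charge of -0.33 e at the transition state of the trimethylsilyl member and C2 with a charge of -0.34 e at the transition state of the chloro member.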